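In `O=[N:7][CH2:8][CH:3]=[O:4]` the methylene carbon C8 bears the nitroso group through N7 and sits next to the aldehyde carbon C3, which is doubly bonded to O4. In `O=[N:7][O:4][CH:3]=[CH2:8]` the same nitroso nitrogen is attached to O4, and C3 and C8 make up a vinyl group. Reading one structure against the other, C8-N7 breaks and N7-O4 forms, while C8-C3 rises to a double bond and C3-O4 drops to a single bond. The nitroso group thus moves from one end of the chain C8, C3, O4 to the other end, and at the transition state the reacting atoms N7, C8, C3 and O4 form a ring of four atoms.

The forecaster reasoned that a tight migration through such a ring would be unfavourable. It reasoned that the bond from C8 to the nitroso nitrogen should be weak, since the carbonyl group beside C8 would stabilise the fragment left when that bond stretches. The forecaster pictured a path on which C8-N7 would lengthen first, and on which N7 would swing over to O4 only afterwards. From this it expected two recognisable stages around one saddle point. The forecaster judged that the transition state would be central, since the cleavage should be largely done there while the new bond should still be distant. The barrier was expected to lie slightly below the cost of breaking C8-N7 outright.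

Two conventions are needed for following the path. For the energies, energies are given in electronic energy at B3LYP-D3(BJ)/def2-SVP in the gas phase, unless something else is named, and a barrier is counted from the minimum at the reactant end of the path. For the bonds, by bond order is meant the Wiberg bond order in the IAO basis.

The place to look at the reactant end is the distance from N7 to each of its two partners, C8 and O4: 1% into the stretch of the path in which the bonds change, the electronic energy at B3LYP-D3(BJ)/def2-SVP in the gas phase stands at 5.6 kcal/mol above the minimum at the reactant end of the path; N7-O4 is 2.46 Å long (bond order 0.03), C8-N7 is 1.61 Å long (0.90). The next thing to ask is where the top of the profile lies; in the calculation, the transition state lies at 45% of the stretch of the path in which the bonds change. The same two distances are worth reading again just beyond that top: 49% into the stretch of the path in which the bonds change, the electronic energy at B3LYP-D3(BJ)/def2-SVP in the gas phase stands at 22.7 kcal/mol above the minimum at the reactant end of the path; N7-O4 is 1.99 Å long (bond order 0.43), C8-N7 is 2.33 Å long (0.35).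

The climb along this path comes out as a 22.9 kcal/mol barrier in electronic energy above the minimum at the reactant end of the path at B3LYP-D3(BJ)/def2-SVP in the gas phase. On the same geometries, the second level gives a 31.9 kcal/mol barrier in electronic energy above the minimum at the reactant end of the path at ωB97M-V/def2-TZVP//B3LYP-D3(BJ)/def2-SVP in the gas phase. As to the height, the blind forecast of 38.0 kcal/mol for the barrier in electronic energy above the minimum at the reactant end of the path at B3LYP-D3(BJ)/def2-SVP in the gas phase came out 15.1 kcal/mol too high.

How far along the path does each of the two bonds to N7 reach its midpoint of change? The calculation finds that C8-N7 is half changed at 36% of the stretch of the path in which the bonds change, and that N7-O4 is half changed at 54% of that stretch. On the sequence of these two bonds: the blind forecast that C8-N7 would change before N7-O4 along the path has the numbers leaning in its favour: they put C8-N7 ahead, though not by enough on every measure for a firm call. The forecast that the path would run in two stages does not hold: the path has a single stage. Regarding the place of the saddle point, the forecast that the transition state would be central holds: judged by how far the bond changes have come, the transition state is central.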